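The bonds come first. I write the step down: `C[N+:5](=[CH2:8])[N-:6]C(=O)C(F)(F)F.COC(=O)OC[C:9]#[CH:1]>>COC(=O)OC[C:9]1=[CH:1][N:6](C(=O)C(F)(F)F)[N:5](C)[CH2:8]1`. C8-C9 forms. N6-C1 forms. Those are the two new bonds, and I see none drawn as breaking outright. C8-N5 drops to a single bond. C9-C1 is drawn triple on the left and double on the right. N5 carries the formal positive charge and N6 the formal negative charge. N5 also bears a methyl group, and N6 bears the trifluoroacetyl group. C8 is a methylene end. C1 is the terminal alkyne carbon with its hydrogen, and C9 carries the methylene that leads to the methyl carbonate. Now I walk round the product: C8 is tied to N5, N5 to N6, N6 to C1, C1 to C9, and C9 to C8, so the product holds a five-membered ring. The step drawn here, read from left to right, is a 1,3-dipolar cycloaddition of an azomethine imine to an alkyne.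

Now the calculation. The saddle point and the minima on both sides were optimised at B3LYP-D3(BJ)/def2-SVP. I keep those structures throughout. Every other level here is a single point on them. That leaves me three questions. How high is the barrier at the level of the optimisation? What does going to each other level do to that number? What is the reaction energy at each level? I commit to an order: the changes, then the barriers, then the reaction energies. I go name by name, and within a name basis set by basis set.

Unless something else is named, an energy here is an electronic energy at B3LYP-D3(BJ)/def2-SVP in the gas phase and a barrier is counted from the separated molecules.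

I begin by swapping the basis set alone. From B3LYP-D3(BJ)/def2-SVP to B3LYP-D3(BJ)/6-31G(d)//B3LYP-D3(BJ)/def2-SVP the barrier, counted from the separated molecules, moves by 0.6 kcal/mol: the two values count as about the same; both barriers are in electronic energy in the gas phase. Next I change to a second name. From B3LYP-D3(BJ)/def2-SVP to M06-2X/6-311+G(d,p)//B3LYP-D3(BJ)/def2-SVP the barrier, counted from the separated molecules, rises by 5.4 kcal/mol; both barriers are in electronic energy in the gas phase. I stay with that name and take its other basis set. From B3LYP-D3(BJ)/def2-SVP to M06-2X/6-31G(d)//B3LYP-D3(BJ)/def2-SVP the barrier, counted from the separated molecules, rises by 3.0 kcal/mol; both barriers are in electronic energy in the gas phase. Then comes the third name. From B3LYP-D3(BJ)/def2-SVP to ωB97X-D/6-311+G(d,p)//B3LYP-D3(BJ)/def2-SVP the barrier, counted from the separated molecules, rises by 6.3 kcal/mol; both barriers are in electronic energy in the gas phase. One more basis set stands under that name. From B3LYP-D3(BJ)/def2-SVP to ωB97X-D/def2-TZVP//B3LYP-D3(BJ)/def2-SVP the barrier, counted from the separated molecules, rises by 8.3 kcal/mol; both barriers are in electronic energy in the gas phase.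

I have the changes written down. Now the barriers themselves. Keeping the structures of the saddle point and of the minima on both sides as B3LYP-D3(BJ)/def2-SVP gave them, the barrier in electronic energy above the separated molecules in the gas phase is 3.4 kcal/mol at B3LYP-D3(BJ)/def2-SVP, 2.8 kcal/mol at B3LYP-D3(BJ)/6-31G(d), 8.8 kcal/mol at M06-2X/6-311+G(d,p), 6.4 kcal/mol at M06-2X/6-31G(d), 9.7 kcal/mol at ωB97X-D/6-311+G(d,p) and 11.7 kcal/mol at ωB97X-D/def2-TZVP.

My last question is the step as a whole, from the separate reactants to the ring. I write down a -64.3 kcal/mol reaction energy at B3LYP-D3(BJ)/def2-SVP in the gas phase, in electronic energy, between the separate, relaxed molecules of the two sides. In the same order of names comes a -64.6 kcal/mol reaction energy at B3LYP-D3(BJ)/6-31G(d)//B3LYP-D3(BJ)/def2-SVP in the gas phase, in electronic energy, between the separate, relaxed molecules of the two sides. The second name gives a -59.6 kcal/mol reaction energy at M06-2X/6-311+G(d,p)//B3LYP-D3(BJ)/def2-SVP in the gas phase, in electronic energy, between the separate, relaxed molecules of the two sides. Beside it stands a -66.0 kcal/mol reaction energy at M06-2X/6-31G(d)//B3LYP-D3(BJ)/def2-SVP in the gas phase, in electronic energy, between the separate, relaxed molecules of the two sides. For the third name I note a -62.1 kcal/mol reaction energy at ωB97X-D/6-311+G(d,p)//B3LYP-D3(BJ)/def2-SVP in the gas phase, in electronic energy, between the separate, relaxed molecules of the two sides. The closing entry is a -61.5 kcal/mol reaction energy at ωB97X-D/def2-TZVP//B3LYP-D3(BJ)/def2-SVP in the gas phase, in electronic energy, between the separate, relaxed molecules of the two sides.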